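`C=C/[CH:8]=[N+:9](/C)[O-:3].CN(C)C(=O)C[C:2]#[CH:1]`

C8-C1 and O3-C2 have to be made in `C=C/[CH:8]=[N+:9](/C)[O-:3].CN(C)C(=O)C[C:2]#[CH:1]>>C=C[C@H:8]1[N:9](C)[O:3][C:2](CC(=O)N(C)C)=[CH:1]1`. C8-N9 is drawn double on the left and drops to a single bond on the right. C1-C2 is drawn triple on the left and double on the right. C8 bears a vinyl group and N9 a methyl group. C2 bears a methylene that leads to the dimethylamide group, while C1 carries hydrogen. In the drawn product, C8, N9, O3, C2 and C1 make a ring of five atoms.

As drawn, from left to right, this step is a 1,3-dipolar cycloaddition of a nitrone to an alkyne.

Where does the geometry come from? The saddle point and the minima on both sides were optimised at B3LYP-D3(BJ)/def2-SVP, and every other level here is a single point on those geometries. The setting, unless another is named: electronic energy, B3LYP-D3(BJ)/def2-SVP, the gas phase, with a barrier measured from the separated molecules.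

What does each change of level do to the barrier? Begin with a change of basis set alone: in electronic energy in the gas phase, the change from B3LYP-D3(BJ)/def2-SVP to B3LYP-D3(BJ)/6-31G(d)//B3LYP-D3(BJ)/def2-SVP moves the barrier, counted from the separated molecules, by 0.6 kcal/mol: the two values count as about the same. A new functional on the original basis set comes next: in electronic energy in the gas phase, the change from B3LYP-D3(BJ)/def2-SVP to PBE0-D3(BJ)/def2-SVP//B3LYP-D3(BJ)/def2-SVP lowers the barrier, counted from the separated molecules, by 1.3 kcal/mol. Keeping that functional and changing the basis set brings us to this: in electronic energy in the gas phase, the change from B3LYP-D3(BJ)/def2-SVP to PBE0-D3(BJ)/def2-TZVP//B3LYP-D3(BJ)/def2-SVP raises the barrier, counted from the separated molecules, by 3.3 kcal/mol. The remaining level brings a third functional and another basis set: in electronic energy in the gas phase, the change from B3LYP-D3(BJ)/def2-SVP to M06-2X/6-311+G(d,p)//B3LYP-D3(BJ)/def2-SVP raises the barrier, counted from the separated molecules, by 4.3 kcal/mol.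

How high is the barrier itself in each case? The optimised saddle point carries an 8.8 kcal/mol barrier above the separated molecules, in electronic energy at B3LYP-D3(BJ)/def2-SVP in the gas phase. The change of basis set leaves an 8.2 kcal/mol barrier above the separated molecules, in electronic energy at B3LYP-D3(BJ)/6-31G(d)//B3LYP-D3(BJ)/def2-SVP in the gas phase. The next single point yields a 7.5 kcal/mol barrier above the separated molecules, in electronic energy at PBE0-D3(BJ)/def2-SVP//B3LYP-D3(BJ)/def2-SVP in the gas phase. Its partner on the other basis set yields a 12.1 kcal/mol barrier above the separated molecules, in electronic energy at PBE0-D3(BJ)/def2-TZVP//B3LYP-D3(BJ)/def2-SVP in the gas phase. The remaining single point returns a 13.1 kcal/mol barrier above the separated molecules, in electronic energy at M06-2X/6-311+G(d,p)//B3LYP-D3(BJ)/def2-SVP in the gas phase.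

What does the whole step come to, from one side of the arrow to the other? The optimised minima give a -44.6 kcal/mol reaction energy between the separate, relaxed molecules of the two sides, in electronic energy at B3LYP-D3(BJ)/def2-SVP in the gas phase. The change of basis set leaves a -46.4 kcal/mol reaction energy between the separate, relaxed molecules of the two sides, in electronic energy at B3LYP-D3(BJ)/6-31G(d)//B3LYP-D3(BJ)/def2-SVP in the gas phase. The next single points yield a -51.9 kcal/mol reaction energy between the separate, relaxed molecules of the two sides, in electronic energy at PBE0-D3(BJ)/def2-SVP//B3LYP-D3(BJ)/def2-SVP in the gas phase and a -46.3 kcal/mol reaction energy between the separate, relaxed molecules of the two sides, in electronic energy at PBE0-D3(BJ)/def2-TZVP//B3LYP-D3(BJ)/def2-SVP in the gas phase. The remaining one returns a -45.1 kcal/mol reaction energy between the separate, relaxed molecules of the two sides, in electronic energy at M06-2X/6-311+G(d,p)//B3LYP-D3(BJ)/def2-SVP in the gas phase.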